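Start at the reactant end, where every bond still stands as drawn. The whole change on the page is `[CH:8]#[N+:1][CH2-:6].FC(F)[C:2]1=[CH:7]CCCC1>>FC(F)[C@@:2]12CCCC[C@@H:7]1[CH:8]=[N:1][CH2:6]2`. The step drawn here, read from left to right, is a 1,3-dipolar cycloaddition of a nitrile ylide to an alkene.

The left-hand molecule is `[CH:8]#[N+:1][CH2-:6]`, a chain of three heavy atoms. C8 carries one hydrogen and is triple-bonded to N1. The nitrogen carries the formal positive charge, and C6, a methylene end with two hydrogens, carries the formal negative charge. The other molecule is `FC(F)[C:2]1=[CH:7]CCCC1`, a six-membered carbon ring with one double bond, between C2 and C7. C2 bears the difluoromethyl group and C7 bears one hydrogen. The other four ring carbons are methylene groups.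

Now read across to the right-hand side, `FC(F)[C@@:2]12CCCC[C@@H:7]1[CH:8]=[N:1][CH2:6]2`. Two bonds form, C8-C7 and C6-C2. Each end of the chain takes one carbon of the double bond: C8, with its hydrogen, goes to C7, and the methylene end C6 goes to C2, the carbon with the difluoromethyl group. C7-C2 drops to a single bond. The formal charges are gone from the drawing, and N1 now has a double bond to C8. The product carries a five-membered ring with one nitrogen in it, fused to the six-membered carbon ring. C2 ends up with four carbon neighbours.

Before any numbers, two conventions. Unless something else is named, an energy here is an electronic energy at B3LYP-D3(BJ)/def2-SVP in the gas phase and a barrier is counted from the complex of the two partners. By bond order is meant the Wiberg bond order in the IAO basis.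

Two pairs of atoms are the ones to watch: C8 with C7, and C6 with C2. 26% of the way along the stretch of the path in which the bonds change, the electronic energy at B3LYP-D3(BJ)/def2-SVP in the gas phase lies 13.2 kcal/mol above the complex of the two partners; C8-C7 measures 2.46 Å (bond order 0.19), C6-C2 measures 2.54 Å (0.15). Along the path the bonds change in one stage.

Where on this stretch does the transition state lie? 35% of the stretch of the path in which the bonds change lies before the transition state. Does that make it an early or a late transition state? Early or late is judged here by the bond orders: on average the two forming bonds have come 27% of their way at the transition state (early under 40%, late over 60%), which makes it early; the place on the way, in per cent of the stretch, is a second measure. How high is the climb to that saddle point? The calculation finds a 14.0 kcal/mol barrier at B3LYP-D3(BJ)/def2-SVP in the gas phase, in electronic energy, above the complex of the two partners, and beside it a 15.4 kcal/mol barrier at ωB97M-V/def2-TZVP//B3LYP-D3(BJ)/def2-SVP in the gas phase, in electronic energy, above the complex of the two partners.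

Now take C8-C7 and C6-C2 once more. 97% of the way along the stretch of the path in which the bonds change, the electronic energy at B3LYP-D3(BJ)/def2-SVP in the gas phase lies 41.9 kcal/mol below the complex of the two partners; C8-C7 measures 1.64 Å (bond order 0.94), C6-C2 measures 1.76 Å (0.89). The point at 97% of that stretch is not the path's end: its energy stands 19.1 kcal/mol above the minimum at the product end of the path. The step as a whole carries a reaction energy of -61.0 kcal/mol at B3LYP-D3(BJ)/def2-SVP in the gas phase, in electronic energy, between the minima at the two ends of the path. With the geometries unchanged, a better level, ωB97M-V/def2-TZVP, gives this step a reaction energy of -68.8 kcal/mol.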